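`Br[C:6](=[CH2:9])[CH:3]=[O:2].C1[CH:7]=[CH:5]1`

The ring of reacting atoms at the saddle point has six members, O2, C3, C6, C9, C7 and C5, and the reaction that brings them into it is `Br[C:6](=[CH2:9])[CH:3]=[O:2].C1[CH:7]=[CH:5]1>>Br[C:6]1=[CH:3][O:2][C@@H:5]2C[C@@H:7]2[CH2:9]1`. As drawn, from left to right, this step is a hetero-Diels-Alder reaction of a heterodiene with an alkene.

The heterodiene is the bromine-bearing aldehyde `[CH2:9]=[C:6](Br)[CH:3]=[O:2]`, and its four reacting atoms form a chain: the oxygen O2 is doubly bonded to the aldehyde carbon C3, C3 is singly bonded to C6, and C6 is doubly bonded to the methylene end C9. The alkene is cyclopropene, `[CH:5]1=[CH:7]C1`, a three-membered ring of the two doubly bonded carbons C7 and C5 and an unlabelled methylene carbon.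

The groups at the reacting atoms can be read straight from these structures. Bromine sits on C6, the inner carbon of the heterodiene, and it is still on C6 in the product. C3 bears one hydrogen and stands next to the bromine-bearing carbon. C9 bears two hydrogens and no other group. O2 bears no further group. C7 and C5 each bear one hydrogen, and both are bonded to the methylene carbon of cyclopropene.

Two bonds form: C9-C7 joins the methylene end of the heterodiene to one alkene carbon, and O2-C5 joins the oxygen to the other. No bond breaks outright, and the remaining changes are changes of order. C3-O2 drops to a single bond. C9-C6 drops to a single bond. C7-C5 drops to a single bond. C6-C3 rises to a double bond, which leaves the bromine on a doubly bonded carbon whose partner C3 carries the oxygen.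

The product is `Br[C:6]1=[CH:3][O:2][C@@H:5]2C[C@@H:7]2[CH2:9]1`. Its new ring runs through O2, C3, C6, C9, C7 and C5, and the three-membered ring of cyclopropene remains in it, fused at C7-C5. C5 now carries O2, C7 carries C9, and each of the two is drawn as a stereocentre with its one hydrogen. The saddle point of this step has the exo shape, and a path was followed from it down to both ends.

How far a bond has come means the share that it has made of its change in Wiberg bond order between the path's two ends; energies are electronic, at B3LYP-D3(BJ)/def2-SVP, in the gas phase, counted from the complex of the two partners. The barrier comes to 12.9 kcal/mol, the reaction energy to -53.3 kcal/mol. The saddle point in numbers: C9-C7 2.13 Å (bond order 0.36) and O2-C5 2.30 Å (bond order 0.19). On the mean the two forming bonds have come 28% of their way at the saddle point; the 165 steps of its class computed alike show a median of 35%, eight of ten between 28% and 42%: this step lies at the lower edge of that span. Up to a reaction energy of -29.0 kcal/mol, their median, these steps make up the more downhill half, with saddle points at a median of 30%; the other half at 39%: in this class the bonds have come less far at the saddle points of the more downhill steps; this step is of the more downhill half. From class to class: of the 87 classes computed alike, the third whose median reaction energies are the most downhill (-107.9 kcal/mol to -31.5 kcal/mol) has its classes' saddle points at a median of 27%, the middle third 39%, the third at the uphill end (-9.5 kcal/mol to +39.7 kcal/mol) 51%; this step's class, at -29.0 kcal/mol, is of the middle third; for related steps textbooks know this direction, the more downhill the earlier the saddle point, as the Hammond postulate. Of every 100 steps of this step's class 63 have the bond in C9-C7's place further along at the saddle point, 0 the one in O2-C5's place, and in 37 the two are level or no call can be made; in this step C9-C7 is the further along.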